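`CC(C)(C)[C:1]([S:3][CH2:9][CH:2]=[CH2:6])=[CH2:4]>>CC(C)(C)[C:1](=[S:3])[CH2:4][CH2:6][CH:2]=[CH2:9]`

`N#CC[C:1]([S:3][CH2:9][CH:2]=[CH2:6])=[CH2:4]>>N#CC[C:1](=[S:3])[CH2:4][CH2:6][CH:2]=[CH2:9]`

Read from left to right, both reactions drawn here are of one class: each is a Claisen-type [3,3]-sigmatropic rearrangement of an allyl vinyl or allyl aryl ether, sulfide or amine.

The tert-butyl member and the cyanomethyl member share one reacting framework: a sulfur atom, S3, that carries an allyl group on one side and a vinyl unit on the other. The allyl group runs from the methylene carbon C9 through C2 to the terminal carbon C6, with its double bond between C2 and C6. The vinyl unit is C1 with its terminal methylene carbon C4. In both reactions the new bond C4-C6 forms and S3-C9 breaks; in the same step C1-S3 rises to a double bond, C4-C1 drops to a single bond, C2-C6 drops to a single bond and C9-C2 rises to a double bond.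

The one change lies on C1. In the tert-butyl member C1 carries a tert-butyl group; in the cyanomethyl member it carries a methylene group bearing a cyano group. C1 is an end of neither the bond that forms nor the bond that breaks; it stands next to S3, an end of the bond that breaks, and next to C4, an end of the bond that forms. Each product is a thioketone: C1 bears S3 by a double bond, keeps its group, and is joined through C4 to the chain C6, C2, C9, which ends in a terminal double bond.

The zero of both barriers is the reactant at its lowest located minimum; at 1.0 kcal/mol or less a gap counts as too close to call; one set of geometries, from B3LYP-D3(BJ)/def2-SVP, serves both levels; all barriers here are electronic energies in the gas phase.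

At M06-2X/def2-TZVP the calculation gives 24.3 kcal/mol for the tert-butyl member and 23.1 kcal/mol for the cyanomethyl member, a gap of 1.2 kcal/mol with the cyanomethyl member as the lower.

The tert-butyl member's barrier stands at 25.9 kcal/mol and the cyanomethyl member's at 24.9 kcal/mol at ωB97M-V/def2-TZVP; at 1.0 kcal/mol apart the two are too close to call.

The barriers move by +1.6 kcal/mol for the tert-butyl member and by +1.8 kcal/mol for the cyanomethyl member between M06-2X/def2-TZVP and ωB97M-V/def2-TZVP; the gap between the two, counted as the cyanomethyl member's barrier less the tert-butyl member's, changes from -1.2 kcal/mol to -1.0 kcal/mol, by 0.2 kcal/mol.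

Over 1,459 counted pairs, made of 1,490 reactions of this class, 1.2 kcal/mol is the median size of a barrier's move and 0.2 kcal/mol that of a gap's; eight of ten gaps move by 0.4 kcal/mol or less; of the 820 pairs whose gap is called at M06-2X/def2-TZVP, the order at ωB97M-V/def2-TZVP is the same in 753, the reverse in none and too close to call in 67; this pair is one of those counted.

If a further pair of this class is in question, take the gap at M06-2X/def2-TZVP as the estimate of the gap at ωB97M-V/def2-TZVP, usually to within 0.4 kcal/mol; a barrier by itself moves by 1.2 kcal/mol in the median, at least twice as far as a gap (0.2 kcal/mol); how true either level is lies outside these numbers.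

For this pair the gap's move is 0.2 kcal/mol: within the 0.4 kcal/mol that covers eight cases of ten; the order of the two is called at M06-2X/def2-TZVP and too close to call at ωB97M-V/def2-TZVP.

How often such an estimate holds was counted on some computed cases of the class; for further cases it may hold less often.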